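As drawn, the step is `N#CC[C:5]1=[CH:2][C:7](=O)[CH2:4]1>>N#CC[C:5]([CH:2]=[C:7]=O)=[CH2:4]`. On the left, C5 carries the cyanomethyl group and is doubly bonded to C2, which carries one hydrogen. C2 is joined to C7, the carbonyl carbon. C7 is joined to C4, a methylene, and C4 is joined to C5. The ring of the reactant has four carbons, and the cyano group stands outside it.

What has to change? C7-C4 breaks. C7-C2 rises to a double bond, and C7 keeps its oxygen. C5-C4 rises to a double bond, which turns C4 into a methylene end, and C2-C5 drops to a single bond. As drawn, from left to right, this step is an electrocyclic ring opening of a cyclobutenone to a vinylketene.

What has to be known before any barrier for this step means something? First, where the structures come from. The saddle point and the minima on both sides were optimised at B3LYP-D3(BJ)/def2-SVP, and every other level here is a single point on those structures. Two questions are then open. How high is the saddle point at each level? And what does the reaction energy come to at each?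

Unless something else is named, an energy here is an electronic energy at B3LYP-D3(BJ)/def2-SVP in the gas phase and a barrier is counted from the reactant at its lowest located minimum. On that footing the calculation finds a barrier of 25.1 kcal/mol at B3LYP-D3(BJ)/def2-SVP in the gas phase, in electronic energy, above the reactant at its lowest located minimum. The step as a whole comes to a -4.5 kcal/mol reaction energy at B3LYP-D3(BJ)/def2-SVP in the gas phase, in electronic energy, between the reactant and the product, each at its lowest located minimum.

What is the dispersion term worth here? The level that leaves this term out returns a barrier of 25.7 kcal/mol at B3LYP/def2-SVP//B3LYP-D3(BJ)/def2-SVP in the gas phase, in electronic energy, above the reactant at its lowest located minimum. For the step as a whole it returns a -3.4 kcal/mol reaction energy at B3LYP/def2-SVP//B3LYP-D3(BJ)/def2-SVP in the gas phase, in electronic energy, between the reactant and the product, each at its lowest located minimum. At B3LYP-D3(BJ)/def2-SVP, in electronic energy, the D3(BJ) dispersion term moves the barrier, counted from the reactant at its lowest located minimum, by 0.6 kcal/mol: the two values count as about the same.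

A sceptic asks next what a different functional and basis set make of the same structures. One answer is a barrier of 27.7 kcal/mol at M06-2X/6-311+G(d,p)//B3LYP-D3(BJ)/def2-SVP in the gas phase, in electronic energy, above the reactant at its lowest located minimum, alongside a -3.7 kcal/mol reaction energy at M06-2X/6-311+G(d,p)//B3LYP-D3(BJ)/def2-SVP in the gas phase, in electronic energy, between the reactant and the product, each at its lowest located minimum. Set against B3LYP-D3(BJ)/def2-SVP, M06-2X/6-311+G(d,p)//B3LYP-D3(BJ)/def2-SVP raises the barrier, counted from the reactant at its lowest located minimum, by 2.6 kcal/mol; both barriers are in electronic energy in the gas phase.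

And another functional again? The next single point brings a barrier of 27.9 kcal/mol at ωB97M-V/def2-TZVP//B3LYP-D3(BJ)/def2-SVP in the gas phase, in electronic energy, above the reactant at its lowest located minimum, with a -2.3 kcal/mol reaction energy at ωB97M-V/def2-TZVP//B3LYP-D3(BJ)/def2-SVP in the gas phase, in electronic energy, between the reactant and the product, each at its lowest located minimum for the step as a whole. Set against B3LYP-D3(BJ)/def2-SVP, ωB97M-V/def2-TZVP//B3LYP-D3(BJ)/def2-SVP raises the barrier, counted from the reactant at its lowest located minimum, by 2.8 kcal/mol; both barriers are in electronic energy in the gas phase.

One functional remains, and it comes with two basis sets, which lets the same question be put to each of them on this saddle point. The first of the pair brings a barrier of 29.1 kcal/mol at ωB97X-D/6-311+G(d,p)//B3LYP-D3(BJ)/def2-SVP in the gas phase, in electronic energy, above the reactant at its lowest located minimum, with a -0.7 kcal/mol reaction energy at ωB97X-D/6-311+G(d,p)//B3LYP-D3(BJ)/def2-SVP in the gas phase, in electronic energy, between the reactant and the product, each at its lowest located minimum. Set against B3LYP-D3(BJ)/def2-SVP, ωB97X-D/6-311+G(d,p)//B3LYP-D3(BJ)/def2-SVP raises the barrier, counted from the reactant at its lowest located minimum, by 4.0 kcal/mol; both barriers are in electronic energy in the gas phase. The second of the pair brings a barrier of 28.6 kcal/mol at ωB97X-D/def2-TZVP//B3LYP-D3(BJ)/def2-SVP in the gas phase, in electronic energy, above the reactant at its lowest located minimum, with a -1.6 kcal/mol reaction energy at ωB97X-D/def2-TZVP//B3LYP-D3(BJ)/def2-SVP in the gas phase, in electronic energy, between the reactant and the product, each at its lowest located minimum. Set against B3LYP-D3(BJ)/def2-SVP, ωB97X-D/def2-TZVP//B3LYP-D3(BJ)/def2-SVP raises the barrier, counted from the reactant at its lowest located minimum, by 3.5 kcal/mol; both barriers are in electronic energy in the gas phase.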